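Bonds to make and break in `C/[CH:1]=[CH:3]/[CH2:4][O:9]/[CH:6]=[CH:5]\C#N>>C[C@H:1]([CH:3]=[CH2:4])[C@@H:5](C#N)[CH:6]=[O:9]`: C5-C1 forms, O9-C4 breaks. Those two are the whole list of bonds drawn as new or lost; the other four changes are changes of bond order inside the same chain.

Reading the left side atom by atom: a methyl group sits on C1, C1 is double-bonded to C3, C3 carries the methylene carbon C4, C4 is tied to the ether oxygen O9, O9 is tied to C6, C6 is double-bonded to C5, and C5 bears the cyano group. The reactant holds no ring: it is an open chain with two carbon-carbon double bonds, kept apart by C4 and O9. C1 and C5 are the two ends of that chain, so the new bond joins end to end.

Now walk round the chain. C3-C1 drops to a single bond. C4-C3 rises to a double bond, which leaves a terminal vinyl group on C1. C6-O9 rises to a double bond and C5-C6 drops to a single bond, which leaves an aldehyde group on C5. The net trade is a carbon-oxygen single bond for a carbon-carbon single bond, and a carbon-carbon double bond for a carbon-oxygen double bond. In the product, C1 and C5 are neighbouring stereocentres, and the structure is drawn with both configurations defined.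

All of this belongs to a single step. At the transition state the reacting atoms form a ring of six atoms, a chair. How high is the pass through that chair?

Energies are electronic, at B3LYP-D3(BJ)/def2-SVP; the barrier is counted from the minimum at the reactant end of the path; each number in a solvent rests on single points at the gas-phase geometries and is set against the gas phase; 0.5 kcal/mol or less counts as about the same. For this chair the calculation gives a barrier of 25.7 kcal/mol in the gas phase. The cyano group on C5 stands outside the ring of reacting atoms. The conductor-like model lowers the barrier by 0.6 kcal/mol in acetonitrile and lowers it by 0.3 kcal/mol in toluene: the second counts as about the same as in the gas phase. The methyl group on C1 stands outside that ring as well. SMD lowers the barrier by 0.1 kcal/mol in acetonitrile and raises it by 0.4 kcal/mol in toluene: both count as about the same as in the gas phase. The two continuum models part most for toluene: SMD gives a barrier 0.7 kcal/mol higher than the conductor-like model. The charges are IAO charges. As drawn, the labelled atoms are the chain C1, C3, C4, O9, C6, C5, and at them C5-C1 forms, O9-C4 breaks, C6-O9 rises to a double bond, C4-C3 rises to a double bond, C5-C6 drops to a single bond and C3-C1 drops to a single bond. Signs aside, the labelled atoms bear 0.16 e more charge at the transition state than at the reactant end of the path. Take 100 steps computed alike whose labelled atoms bear over 0.10 e more charge, signs aside, at the transition state: acetonitrile in the conductor-like model lowers the barrier in 64 of them, leaves it about the same in 20 and raises it in 16; this step is among the 64 with the lower barrier; in SMD acetonitrile leaves this step's barrier about the same.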